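`[CH2:2]=[NH+:5][CH2-:4].C[C:6]#[C:9]c1cccc(C#N)c1`

Five atoms make up the ring in which the bonds change: C2, N5 and C4 from one partner, C6 and C9 from the other. Check that count against the drawing: `[CH2:2]=[NH+:5][CH2-:4].C[C:6]#[C:9]c1cccc(C#N)c1>>C[C:6]1=[C:9](c2cccc(C#N)c2)[CH2:4][NH:5][CH2:2]1`. As drawn, from left to right, this step is a 1,3-dipolar cycloaddition of an azomethine ylide to an alkyne.

Read the left side atom by atom. C2 is a methylene end joined by a double bond to N5, which bears one hydrogen and a formal positive charge. C4 is the other methylene end, joined to N5 by a single bond and bearing a formal negative charge. In the second partner C6 and C9 are joined by a triple bond; C6 carries a methyl group, and C9 carries a benzene ring with a cyano group on it.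

Now the right side, and the same care. Two bonds form, C2-C6 and C4-C9, and they close a ring of C2, C6, C9, C4 and N5. The drawing shows C2-N5 there as a single bond and C6-C9 as a double bond. N5 still holds its hydrogen, neither formal charge remains, and the cyano group stands outside the new ring, drawn alike on both sides.

Distances and energies lie outside what a drawing can give. Those have to come from the calculation. What follows is electronic energy at B3LYP-D3(BJ)/def2-SVP in the gas phase, with each barrier counted from the complex of the two partners, wherever nothing else is named. By bond order is meant the Wiberg bond order in the IAO basis, by charge the IAO charge.

How far is C2 from C6, and C4 from C9, at the opening of the stretch? At 1% of the stretch of the path in which the bonds change, the electronic energy at B3LYP-D3(BJ)/def2-SVP in the gas phase is 1.9 kcal/mol above the complex of the two partners, with C2-C6 at 2.76 Å (bond order 0.08), C4-C9 at 2.86 Å (0.05).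

Where does the transition state lie? The transition state is reached at 25% of the stretch of the path in which the bonds change. And how far have the bond changes come there? Judged by how far the bond changes have come at the transition state, 18% on average (under 40% early, over 60% late), the transition state is early; the per cent of the stretch says where it lies on the way, which is another measure.

How high is the transition state? The calculation gives a 3.5 kcal/mol barrier above the complex of the two partners, in electronic energy at B3LYP-D3(BJ)/def2-SVP in the gas phase. Set beside it stands a 4.9 kcal/mol barrier above the complex of the two partners, in electronic energy at ωB97M-V/def2-TZVP//B3LYP-D3(BJ)/def2-SVP in the gas phase. The path has a single stage.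

C2-C6 and C4-C9 are the bonds to check again: what lengths and bond orders do they reach further along the path? At 74% of the stretch of the path in which the bonds change, the electronic energy at B3LYP-D3(BJ)/def2-SVP in the gas phase is 28.8 kcal/mol below the complex of the two partners, with C2-C6 at 1.71 Å (bond order 0.87), C4-C9 at 2.06 Å (0.67). From the point at 74% of that stretch the energy has 46.9 kcal/mol yet to fall to the minimum at the product end of the path. The calculation puts the step as a whole at a -75.7 kcal/mol reaction energy between the minima at the two ends of the path, in electronic energy at B3LYP-D3(BJ)/def2-SVP in the gas phase.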